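Student: If I quote a barrier for this rearrangement, how far does the number depend on the level at which it is evaluated?

Tutor: Let us start with the molecule itself, `C[C:6](=[CH2:5])[O:2][CH2:1]/[CH:4]=[CH:9]/C1CC1`. O2 links two pieces. On one side stands C6, which bears a methyl group and is doubly bonded to the methylene end C5. On the other side stands the methylene carbon C1, which is bonded to C4. C4 is doubly bonded to C9, and C9 carries a cyclopropyl ring. Read along the chain: C5, C6, O2, C1, C4, C9. The two ends of that chain, C5 and C9, are both alkene carbons.

Now look at the product, `C[C:6]([CH2:5][C@@H:9](C1CC1)[CH:4]=[CH2:1])=[O:2]`. C5-C9 forms, and O2-C1 breaks. C6-O2 rises to a double bond, which leaves a methyl ketone, and C1-C4 rises to a double bond, which leaves a vinyl group. C5-C6 drops to a single bond, and C4-C9 drops to a single bond. C9 becomes a stereocentre that holds the cyclopropyl ring, the vinyl group and the new link to C5. The cyclopropyl ring and the methyl group on C6 are drawn unchanged on both sides.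

At the saddle point the reacting atoms form a ring of six atoms, in a chair shape. That saddle point and the minima on both sides were optimised at B3LYP-D3(BJ)/def2-SVP, and the other levels are single points on those structures.

How high is the climb, and what does the step release? One convention comes before any number: what follows is electronic energy at B3LYP-D3(BJ)/def2-SVP in the gas phase wherever nothing else is named, with each barrier counted from the reactant at its lowest located minimum. With the geometry's own level the calculation finds a barrier of 26.8 kcal/mol in electronic energy above the reactant at its lowest located minimum at B3LYP-D3(BJ)/def2-SVP in the gas phase. For the two sides of the step it yields a reaction energy of -16.7 kcal/mol in electronic energy between the separate, relaxed molecules of the two sides at B3LYP-D3(BJ)/def2-SVP in the gas phase.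

What do the other levels say? Take them by name, one after another. The single points that come next return a barrier of 28.9 kcal/mol in electronic energy above the reactant at its lowest located minimum at PBE0-D3(BJ)/def2-TZVP//B3LYP-D3(BJ)/def2-SVP in the gas phase. Against the geometry's own level, going from B3LYP-D3(BJ)/def2-SVP to PBE0-D3(BJ)/def2-TZVP//B3LYP-D3(BJ)/def2-SVP, in electronic energy in the gas phase, raises the barrier, counted from the reactant at its lowest located minimum, by 2.2 kcal/mol. Its companion number is a reaction energy of -16.2 kcal/mol in electronic energy between the separate, relaxed molecules of the two sides at PBE0-D3(BJ)/def2-TZVP//B3LYP-D3(BJ)/def2-SVP in the gas phase.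

The following level has a barrier of 32.3 kcal/mol in electronic energy above the reactant at its lowest located minimum at ωB97M-V/def2-TZVP//B3LYP-D3(BJ)/def2-SVP in the gas phase. Here going from B3LYP-D3(BJ)/def2-SVP to ωB97M-V/def2-TZVP//B3LYP-D3(BJ)/def2-SVP, in electronic energy in the gas phase, raises the barrier, counted from the reactant at its lowest located minimum, by 5.5 kcal/mol. Beside it stands a reaction energy of -17.5 kcal/mol in electronic energy between the separate, relaxed molecules of the two sides at ωB97M-V/def2-TZVP//B3LYP-D3(BJ)/def2-SVP in the gas phase.

The remaining level assigns the step a barrier of 31.2 kcal/mol in electronic energy above the reactant at its lowest located minimum at ωB97X-D/6-311+G(d,p)//B3LYP-D3(BJ)/def2-SVP in the gas phase, along with a reaction energy of -19.5 kcal/mol in electronic energy between the separate, relaxed molecules of the two sides at ωB97X-D/6-311+G(d,p)//B3LYP-D3(BJ)/def2-SVP in the gas phase. For this one, going from B3LYP-D3(BJ)/def2-SVP to ωB97X-D/6-311+G(d,p)//B3LYP-D3(BJ)/def2-SVP, in electronic energy in the gas phase, raises the barrier, counted from the reactant at its lowest located minimum, by 4.4 kcal/mol.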